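Drawn with its labels, the step is `C[N:9]=[N+:5]=[N-:8].C/[CH:4]=[CH:1]\[N+](=O)[O-]>>C[N:9]1[N:5]=[N:8][C@@H:4](C)[C@H:1]1[N+](=O)[O-]`. On the azide, N9 carries a methyl group, N5 stands in the middle of the chain, and N8 is the free terminal nitrogen. On the alkene, C1 carries the nitro group and C4 carries a methyl group, and these two substituents stand cis across the double bond. The new bonds are N9-C1 and N8-C4, and they close a five-membered ring of N9, N5, N8, C4 and C1. In the drawn product, C1-C4 drops to a single bond, and so does N9-N5. The step drawn here, read from left to right, is a 1,3-dipolar cycloaddition of an azide to an alkene.

From these structures one would ask how high the barrier should be and how much energy the ring closure should release. The forecaster reasoned that the nitro group should lower the barrier against an alkene without such a group. It thought that the methyl group on C4 would raise the barrier a little. The forecaster argued that exchanging two pi bonds for two sigma bonds should release energy. It judged that the lost conjugation between the nitro group and the alkene should temper that gain, and that the cis pair of substituents in the ring should temper it too.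

Unless the sentence names something else, read every energy as electronic energy at ωB97M-V/def2-TZVP on geometries from B3LYP-D3(BJ)/def2-SVP in the gas phase and every barrier as measured from the separated molecules. The calculation gives a 17.4 kcal/mol barrier at ωB97M-V/def2-TZVP//B3LYP-D3(BJ)/def2-SVP in the gas phase, in electronic energy, above the separated molecules. The blind forecast of 18.5 kcal/mol for the barrier in electronic energy above the separated molecules at ωB97M-V/def2-TZVP//B3LYP-D3(BJ)/def2-SVP in the gas phase came out 1.1 kcal/mol too high, which counts as a hit.

From where is that barrier counted? The separated molecules supply one starting point, and the complex of the two partners supplies another. The second zero gives a 23.2 kcal/mol barrier at ωB97M-V/def2-TZVP//B3LYP-D3(BJ)/def2-SVP in the gas phase, in electronic energy, above the complex of the two partners. The method used for the geometries allows the same comparison of the two zeros. Counted from the complex of the two partners the barrier in electronic energy at B3LYP-D3(BJ)/def2-SVP in the gas phase is 8.6 kcal/mol higher than counted from the separated molecules. The depth of the complex is no sharp number here: in a double-zeta basis close partners borrow each other's basis functions, and that lowers both the complex and the transition state by a few kcal/mol against the separated molecules.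

The next variable is the method. Level after level on the same structures (the saddle point and the minima on both sides, from B3LYP-D3(BJ)/def2-SVP), the barrier in electronic energy above the separated molecules in the gas phase reads 11.6 kcal/mol at B3LYP-D3(BJ)/def2-SVP, 18.0 kcal/mol at B3LYP/6-31G(d), 15.3 kcal/mol at M06-2X/6-311+G(d,p), 19.1 kcal/mol at M06-2X/def2-TZVP and 17.4 kcal/mol at ωB97M-V/def2-TZVP. In the first of these comparisons, going from B3LYP-D3(BJ)/def2-SVP to B3LYP/6-31G(d)//B3LYP-D3(BJ)/def2-SVP, in electronic energy in the gas phase, raises the barrier, counted from the separated molecules, by 6.4 kcal/mol. In the second, going from B3LYP-D3(BJ)/def2-SVP to M06-2X/6-311+G(d,p)//B3LYP-D3(BJ)/def2-SVP, in electronic energy in the gas phase, raises the barrier, counted from the separated molecules, by 3.7 kcal/mol. In the third, going from B3LYP-D3(BJ)/def2-SVP to M06-2X/def2-TZVP//B3LYP-D3(BJ)/def2-SVP, in electronic energy in the gas phase, raises the barrier, counted from the separated molecules, by 7.5 kcal/mol.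

A continuum medium is the last variable. The barrier, counted from the separated molecules, rises by 2.8 kcal/mol on the way from the gas phase into a conductor-like polarizable continuum model of acetonitrile, at B3LYP-D3(BJ)/def2-SVP, in electronic energy, and the barrier, counted from the separated molecules, rises by 1.6 kcal/mol on the way from the gas phase into the SMD (solvation model based on density) continuum model of acetonitrile, at B3LYP-D3(BJ)/def2-SVP, in electronic energy. The barrier, counted from the separated molecules, rises by 1.5 kcal/mol on the way from the gas phase into a conductor-like polarizable continuum model of toluene, at B3LYP-D3(BJ)/def2-SVP, in electronic energy, while the barrier, counted from the separated molecules, moves by 0.4 kcal/mol on the way from the gas phase into the SMD (solvation model based on density) continuum model of toluene, at B3LYP-D3(BJ)/def2-SVP, in electronic energy: the two values count as about the same.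

The step leads to `C[C@@H]1N=NN(C)[C@@H]1[N+](=O)[O-]`. The path has a reaction energy of -29.8 kcal/mol at ωB97M-V/def2-TZVP//B3LYP-D3(BJ)/def2-SVP in the gas phase, in electronic energy, between the minima at the two ends of the path. The geometry's own method gives a reaction energy of -23.2 kcal/mol at B3LYP-D3(BJ)/def2-SVP in the gas phase, in electronic energy, between the minima at the two ends of the path. The calculation finds a reaction energy of -35.6 kcal/mol at ωB97M-V/def2-TZVP//B3LYP-D3(BJ)/def2-SVP in the gas phase, in electronic energy, between the separate, relaxed molecules of the two sides. The blind forecast of -28.0 kcal/mol for the reaction energy in electronic energy between the separate, relaxed molecules of the two sides at ωB97M-V/def2-TZVP//B3LYP-D3(BJ)/def2-SVP in the gas phase came out 7.6 kcal/mol too high.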